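`Br[C:7]#[N+:1][O-:9].O=C(c1ccco1)[CH:2]=[CH2:5]`

The bonds to make and to change run between the labelled atoms C7, N1, O9, C2 and C5 of this drawing: `Br[C:7]#[N+:1][O-:9].O=C(c1ccco1)[CH:2]=[CH2:5]>>O=C(c1ccco1)[C@H:2]1[O:9][N:1]=[C:7](Br)[CH2:5]1`. The step drawn here, read from left to right, is a 1,3-dipolar cycloaddition of a nitrile oxide to an alkene.

Two bonds have to be made: C7-C5 and O9-C2. No pair of atoms drawn bonded on the left is drawn unbonded on the right, and nothing comes apart outright. As drawn, C7-N1 drops to a double bond and C5-C2 drops to a single bond. O9-N1 is drawn single on both sides of the arrow.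

The nitrile oxide `[O-:9][N+:1]#[C:7]Br` is a chain of four atoms. Bromine sits on C7, C7 is triple-bonded to N1, and N1 is bonded to O9. The drawing puts a formal plus charge on N1 and a formal minus charge on O9.

The alkene `[CH2:5]=[CH:2]C(=O)c1ccco1` is a vinyl ketone. C5 is its methylene end, with two hydrogens. C2 bears one hydrogen and the carbonyl carbon. That carbonyl carbon also carries a furan ring, joined through the ring carbon next to the furan oxygen. The carbonyl group and the furan ring are drawn the same on both sides of the arrow.

In the product `O=C(c1ccco1)[C@@H:2]1[CH2:5][C:7](Br)=[N:1][O:9]1`, a new ring closes through C2, O9, N1, C7 and C5, and the formal charges are gone. C7 now bears bromine, a double bond to N1 and a bond to C5. C2 now bears O9, its hydrogen, C5 and the furyl ketone group, and it is drawn as a stereocentre.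

Both barriers are electronic energies in the gas phase, counted from the complex of the two partners, on geometries from B3LYP-D3(BJ)/def2-SVP. The two molecules first bind to a complex that lies 4.6 kcal/mol below them at M06-2X/def2-TZVP; from the separated molecules the saddle point stands at 9.5 kcal/mol: the barriers here count from the complex, where the climb starts. The barrier of this step: 14.1 kcal/mol at M06-2X/def2-TZVP; 11.7 kcal/mol at ωB97M-V/def2-TZVP; the move, -2.4 kcal/mol. The 1,474 steps of its class computed alike show -2.7 kcal/mol in the median for that change, eight of ten between -3.3 kcal/mol and -1.8 kcal/mol: this step lies inside that span. A next step of this class computed alike: its barrier at M06-2X/def2-TZVP plus the class's median, give or take 0.9 kcal/mol, is what to expect at ωB97M-V/def2-TZVP: it held in eight of ten or more of these steps. This step's own sum, 11.4 kcal/mol, misses its barrier at ωB97M-V/def2-TZVP by 0.3 kcal/mol: within the allowance; taken as it is, the barrier at M06-2X/def2-TZVP misses that at ωB97M-V/def2-TZVP by 2.4 kcal/mol; this step is itself among the 1,474 steps counted.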